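`COC(=O)[C:7]1=[C:5](F)[C@@H:8]2CC[C@H:1]1[C:4]2=[O:9]`

C5 carries a fluorine and C7 carries the methyl ester group, and these two carbons share the ring double bond. C8 is bonded to C5, and C1 is bonded to C7. Each of these two carbons holds one hydrogen. They are linked by a chain of two methylene groups and also through C4, the ketone carbon, which holds O9. The step as drawn is `COC(=O)[C:7]1=[C:5](F)[C@@H:8]2CC[C@H:1]1[C:4]2=[O:9]>>COC(=O)[C:7]1=[CH:1]CC[CH:8]=[C:5]1F.[C-:4]#[O+:9]`.

Reading across the arrow, two bonds break, C8-C4 and C1-C4, and C4 leaves with O9 as carbon monoxide. C8-C5 rises to a double bond, C7-C1 rises to a double bond, C4-O9 rises to a triple bond, and C5-C7 drops to a single bond. The fluorine stays on C5 and the ester group stays on C7. The step drawn here, read from left to right, is a cheletropic loss of carbon monoxide from a cyclic ketone to a diene.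

How high is the saddle point on the way there? What happens to that number when the energy is counted in a different way? From where should the count start? And where does the step end, measured against its start?

A convention comes in here: unless something else is named, an energy here is an electronic energy at ωB97M-V/def2-TZVP on geometries from B3LYP-D3(BJ)/def2-SVP in the gas phase, and a barrier is counted from the reactant at its lowest located minimum. On that footing the calculation arrives at a barrier of 36.7 kcal/mol in electronic energy above the reactant at its lowest located minimum at ωB97M-V/def2-TZVP//B3LYP-D3(BJ)/def2-SVP in the gas phase.

The bare electronic energy is where the ladder starts. Zero-point energy is the next rung, and this rung holds a barrier of 34.0 kcal/mol in electronic energy with zero-point energy above the reactant at its lowest located minimum at ωB97M-V/def2-TZVP//B3LYP-D3(BJ)/def2-SVP in the gas phase. The enthalpy rung holds a barrier of 34.5 kcal/mol in enthalpy above the reactant at its lowest located minimum at ωB97M-V/def2-TZVP//B3LYP-D3(BJ)/def2-SVP in the gas phase. Free energy with every vibration treated as harmonic brings a barrier of 33.2 kcal/mol in free energy (harmonic, 1 atm) above the reactant at its lowest located minimum at ωB97M-V/def2-TZVP//B3LYP-D3(BJ)/def2-SVP in the gas phase.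

The soft vibrations can be handled another way. The treatment of low modes after Grimme gives each vibration an entropy between that of a harmonic oscillator and that of a free rotor, the softer the vibration, the closer to the rotor, while zero-point energy and enthalpy stay harmonic. That treatment brings a barrier of 33.5 kcal/mol in free energy (low modes after Grimme, 1 atm) above the reactant at its lowest located minimum at ωB97M-V/def2-TZVP//B3LYP-D3(BJ)/def2-SVP in the gas phase. With the standard state changed, the harmonic route comes to a barrier of 33.2 kcal/mol in free energy (harmonic, 1 M) above the reactant at its lowest located minimum at ωB97M-V/def2-TZVP//B3LYP-D3(BJ)/def2-SVP in the gas phase, and the Grimme route comes to a barrier of 33.5 kcal/mol in free energy (low modes after Grimme, 1 M) above the reactant at its lowest located minimum at ωB97M-V/def2-TZVP//B3LYP-D3(BJ)/def2-SVP in the gas phase.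

Now the starting point of the count. The left side of the drawing holds one molecule, so no complex of two partners comes into it. The path has an end of its own to count from, and the saddle point stands at a barrier of 36.7 kcal/mol in electronic energy above the minimum at the reactant end of the path at ωB97M-V/def2-TZVP//B3LYP-D3(BJ)/def2-SVP in the gas phase.

That leaves the far side of the saddle point. The step has a reaction energy in electronic energy between the minima at the two ends of the path at B3LYP-D3(BJ)/def2-SVP in the gas phase that comes to 7.8 kcal/mol. The path shows a reaction energy in electronic energy between the minima at the two ends of the path at ωB97M-V/def2-TZVP//B3LYP-D3(BJ)/def2-SVP in the gas phase that comes to 5.4 kcal/mol.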